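`CCO[C:2]1=[CH:5][C@@H:7]2O[C@H:4]1[CH:8]=[CH:9]2`

Before trusting any number, read the drawing. The ethoxy group sits on C2, and C2 is joined by its double bond to C5, which carries one hydrogen. C2 also holds C4, a bridgehead carbon; C5 holds C7, the other bridgehead. Each bridgehead carries one hydrogen, and a single oxygen atom bridges C4 and C7. Between the same two bridgeheads runs a second link of two carbons, C8 and C9, joined by their own double bond, with C8 on C4 and C9 on C7. No substituent stands on C8 or C9: each carries one hydrogen. The reaction as drawn is `CCO[C:2]1=[CH:5][C@@H:7]2O[C@H:4]1[CH:8]=[CH:9]2>>CCO[c:2]1[cH:5][cH:7]o[cH:4]1.[CH:9]#[CH:8]`.

As drawn, from left to right, this step is a retro-Diels-Alder loss of an alkyne from a 7-oxanorbornadiene to a furan.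

What has to change can be read from the two sides. C7-C9 breaks and C4-C8 breaks, so C8 and C9 leave the molecule as the alkyne on the right, with a triple bond between them. In the furan ring, C7-C5 rises to a double bond, C2-C4 rises to a double bond, and C5-C2 drops to a single bond. The oxygen stays bonded to C4 and C7, and the ethoxy group stays on C2.

The drawing settles none of the rest. How long are the two breaking bonds at given points of the path? Where does the transition state lie? Do C7-C9 and C4-C8 change together, or one after the other? And how high is the barrier? Each question needs its own number, and each number needs its terms defined. Barriers are counted from the minimum at the reactant end of the path; unless something else is named they are given in electronic energy, in the gas phase, at B3LYP-D3(BJ)/def2-SVP. Further, by bond order is meant the Wiberg bond order in the IAO basis.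

Start with where the atoms stand near the beginning of the stretch in which the bonds change, and keep an eye on the two carbon-carbon bonds that are drawn as breaking. In the calculation, 4% into the stretch of the path in which the bonds change, the electronic energy at B3LYP-D3(BJ)/def2-SVP in the gas phase stands at 7.1 kcal/mol above the minimum at the reactant end of the path; C7-C9 is 1.70 Å long (bond order 0.89), C4-C8 is 1.66 Å long (0.90).

What stands at the crest of the energy profile, with the same two bonds in view? On the computed path, 55% into that stretch the energy stands at 38.8 kcal/mol; C7-C9 is 2.21 Å long (bond order 0.37), C4-C8 is 2.15 Å long (0.39). At 55% of that stretch the path is not yet at its end: the energy there lies 22.1 kcal/mol above the minimum at the product end of the path. The whole step comes with a reaction energy of 16.7 kcal/mol in electronic energy between the minima at the two ends of the path at B3LYP-D3(BJ)/def2-SVP in the gas phase.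

Where, then, does the transition state stand? The transition state lies at 55% of the stretch of the path in which the bonds change. Is that position early or late, judged by the bonds themselves? Judged by how far the bond changes have come, the transition state is late.

Now the pair of breaking bonds, which a sceptic will want to see one at a time. Do they change together, or one after the other? Taking each bond by itself, C7-C9 is half changed at 46% of the stretch of the path in which the bonds change, and C4-C8 is half changed at 47% of that stretch. C7-C9 and C4-C8 are about equally far along at the transition state. Does the path split into separate stages somewhere along the way? Along the path the bonds change in one stage.

One question remains, and a careful reader will want it put at a second level as well: how high is the climb from the reactant end? The calculation gives a barrier in electronic energy above the minimum at the reactant end of the path at B3LYP-D3(BJ)/def2-SVP in the gas phase that comes to 38.8 kcal/mol. Beside it stands a barrier in electronic energy above the minimum at the reactant end of the path at ωB97M-V/def2-TZVP//B3LYP-D3(BJ)/def2-SVP in the gas phase that comes to 43.9 kcal/mol.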